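The reactant `C1COC([n:5]2[n:1][n:3][cH:2][n:4]2)O1` is a five-membered ring of four nitrogens and one carbon. N5 carries the substituent, a second five-membered ring of two oxygens and three carbons, attached through the carbon that lies between its two oxygens. N1 and N4 are the ring neighbours of N5, and C2 lies between N3 and N4 and bears a hydrogen. The reaction as drawn is `C1COC([n:5]2[n:1][n:3][cH:2][n:4]2)O1>>C1COC([N-:5][N+:4]#[CH:2])O1.[N:3]#[N:1]`. The step drawn here, read from left to right, is a loss of dinitrogen from a 2-substituted tetrazole to a nitrile imine. C2-N3 and N5-N1 break. N1 and N3 leave as `N#N`, and what remains is `C1COC([N-:5][N+:4]#[CH:2])O1`, in which N5 bears a formal negative charge and N4 a formal positive one.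

The saddle point and the minima on both sides were optimised at B3LYP-D3(BJ)/def2-SVP, and every other level is a single point on those geometries. How high is the barrier at the geometry's own level? What does each of the other levels give for this saddle point, and how far does each value differ from the first?

For what follows, unless something else is named, barriers are counted from the reactant at its lowest located minimum and given in electronic energy, in the gas phase, at B3LYP-D3(BJ)/def2-SVP. The calculation places the saddle point at a barrier of 42.9 kcal/mol above the reactant at its lowest located minimum, in electronic energy at B3LYP-D3(BJ)/def2-SVP in the gas phase. The first single point yields a barrier of 42.2 kcal/mol above the reactant at its lowest located minimum, in electronic energy at B3LYP-D3(BJ)/6-31G(d)//B3LYP-D3(BJ)/def2-SVP in the gas phase. A second pair of levels comes next, beginning with a barrier of 48.5 kcal/mol above the reactant at its lowest located minimum, in electronic energy at M06-2X/6-311+G(d,p)//B3LYP-D3(BJ)/def2-SVP in the gas phase. Its partner yields a barrier of 48.9 kcal/mol above the reactant at its lowest located minimum, in electronic energy at M06-2X/def2-TZVP//B3LYP-D3(BJ)/def2-SVP in the gas phase. The last pair opens with a barrier of 51.7 kcal/mol above the reactant at its lowest located minimum, in electronic energy at PBE0-D3(BJ)/def2-SVP//B3LYP-D3(BJ)/def2-SVP in the gas phase. Its partner gives a barrier of 49.1 kcal/mol above the reactant at its lowest located minimum, in electronic energy at PBE0-D3(BJ)/def2-TZVP//B3LYP-D3(BJ)/def2-SVP in the gas phase.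

The two ends of the step have an energy gap of their own, taken in the same sequence. The geometry's own level has a reaction energy that comes to 23.7 kcal/mol between the separate, relaxed molecules of the two sides, in electronic energy at B3LYP-D3(BJ)/def2-SVP in the gas phase. The first single point has a reaction energy that comes to 25.2 kcal/mol between the separate, relaxed molecules of the two sides, in electronic energy at B3LYP-D3(BJ)/6-31G(d)//B3LYP-D3(BJ)/def2-SVP in the gas phase. The next entry is a reaction energy that comes to 22.3 kcal/mol between the separate, relaxed molecules of the two sides, in electronic energy at M06-2X/6-311+G(d,p)//B3LYP-D3(BJ)/def2-SVP in the gas phase. Its partner has a reaction energy that comes to 20.4 kcal/mol between the separate, relaxed molecules of the two sides, in electronic energy at M06-2X/def2-TZVP//B3LYP-D3(BJ)/def2-SVP in the gas phase. The last pair opens with a reaction energy that comes to 33.8 kcal/mol between the separate, relaxed molecules of the two sides, in electronic energy at PBE0-D3(BJ)/def2-SVP//B3LYP-D3(BJ)/def2-SVP in the gas phase. Its partner has a reaction energy that comes to 28.5 kcal/mol between the separate, relaxed molecules of the two sides, in electronic energy at PBE0-D3(BJ)/def2-TZVP//B3LYP-D3(BJ)/def2-SVP in the gas phase.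

That leaves the barrier shifts, level by level. For the first single point, set against B3LYP-D3(BJ)/def2-SVP, B3LYP-D3(BJ)/6-31G(d)//B3LYP-D3(BJ)/def2-SVP moves the barrier, counted from the reactant at its lowest located minimum, by 0.7 kcal/mol: the two values count as about the same; both barriers are in electronic energy in the gas phase. In the second pair, set against B3LYP-D3(BJ)/def2-SVP, M06-2X/6-311+G(d,p)//B3LYP-D3(BJ)/def2-SVP raises the barrier, counted from the reactant at its lowest located minimum, by 5.6 kcal/mol; both barriers are in electronic energy in the gas phase. For its partner, set against B3LYP-D3(BJ)/def2-SVP, M06-2X/def2-TZVP//B3LYP-D3(BJ)/def2-SVP raises the barrier, counted from the reactant at its lowest located minimum, by 6.0 kcal/mol; both barriers are in electronic energy in the gas phase. In the last pair, set against B3LYP-D3(BJ)/def2-SVP, PBE0-D3(BJ)/def2-SVP//B3LYP-D3(BJ)/def2-SVP raises the barrier, counted from the reactant at its lowest located minimum, by 8.8 kcal/mol; both barriers are in electronic energy in the gas phase. For its partner, set against B3LYP-D3(BJ)/def2-SVP, PBE0-D3(BJ)/def2-TZVP//B3LYP-D3(BJ)/def2-SVP raises the barrier, counted from the reactant at its lowest located minimum, by 6.2 kcal/mol; both barriers are in electronic energy in the gas phase.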